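`FC(F)(F)[C:1]#[N+:8][O-:4].O=[N+]([O-])/[CH:9]=[CH:2]/C1CC1`

C1-C9 and O4-C2 are the two bonds that have to be made. C1-C9 forms between the trifluoromethyl-bearing carbon of one molecule and the nitro-bearing carbon of the other, and O4-C2 forms between the oxygen of the one and the cyclopropyl-bearing carbon of the other. Alongside these, C1-N8 drops from the drawn triple bond to a double bond, and C9-C2 drops to a single bond. The whole change, with the reacting atoms labelled, is `FC(F)(F)[C:1]#[N+:8][O-:4].O=[N+]([O-])/[CH:9]=[CH:2]/C1CC1>>O=[N+]([O-])[C@@H:9]1[C:1](C(F)(F)F)=[N:8][O:4][C@H:2]1C1CC1`.

One starting molecule is `FC(F)(F)[C:1]#[N+:8][O-:4]`. Its reacting chain runs from C1 through N8 to O4, with a formal positive charge on N8 and a formal negative charge on O4. C1 carries a trifluoromethyl group. The other is `O=[N+]([O-])/[CH:9]=[CH:2]/C1CC1`. Its two alkene carbons, C9 and C2, each hold one hydrogen. C9 carries a nitro group and C2 carries a cyclopropyl ring, a three-membered carbon ring attached through one of its carbons. The two groups are drawn on opposite sides of the double bond. The nitro group has charges of its own, and none of its atoms is labelled as reacting.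

The product is `O=[N+]([O-])[C@@H:9]1[C:1](C(F)(F)F)=[N:8][O:4][C@H:2]1C1CC1`. Going round its ring from C1, we pass N8, O4, C2 and C9, then return to C1, which makes a five-membered ring of three carbons, one nitrogen and one oxygen. The formal charges on N8 and O4 are gone, and the nitro group keeps its own. The trifluoromethyl group ends up on C1, the one ring carbon with no hydrogen. The nitro group ends up on C9, next to C1, and the cyclopropyl ring on C2, next to O4. C9 and C2 are neighbours, each keeps its hydrogen, and both are drawn with a defined configuration. Every atom of the two starting molecules is present in this one product.

As drawn, this reaction is a 1,3-dipolar cycloaddition of a nitrile oxide to an alkene; a card of that class is counted over 37 such reactions that we have computed ourselves, each with a path that joins its two ends; all of them pair a nitrile oxide with an (E)-1,2-disubstituted alkene, come from parent structures in which the group on the nitrile oxide's carbon and the (E) group on the beta carbon of the nitroalkene are varied, and have 13 to 16 non-hydrogen atoms in all. The level is ωB97M-V/def2-TZVP//B3LYP-D3(BJ)/def2-SVP in the gas phase, the energies are electronic, and a barrier counts from the separated molecules. On the card the middle eight tenths of the barriers run from 8.7 kcal/mol to 14.1 kcal/mol, around a median of 11.5 kcal/mol. Tried on its own members, each left out in turn, the median of the others misses the calculated barrier by 1.8 kcal/mol on the mean; 65% of these estimates lie within two kcal/mol. Made without this reaction, the estimate is 11.5 kcal/mol. Calculated, the barrier is 12.4 kcal/mol. That lies inside the span of the card's middle eight tenths. At 0.9 kcal/mol too low, the estimate's miss is smaller than the card's mean error of 1.8 kcal/mol. At the saddle point, C1-C9: between 2.10 Å and 2.23 Å in eight of ten of the card's reactions, 2.19 Å by the card's estimate, 2.17 Å in the calculation; O4-C2: between 2.22 Å and 2.42 Å in eight of ten of the card's reactions, 2.31 Å by the card's estimate, 2.40 Å in the calculation. By how far its bonds have changed, this is an early transition state.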